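Take the step on the board, `N#CC[C@:5]1(c2ccccc2)[CH2:8][C:3](=O)[O:9]1>>N#CC[C:5](c1ccccc1)=[O:9].O=[C:3]=[CH2:8]`, and read the groups around its reacting atoms. What sits on C5? You find a phenyl ring, bonded directly, and a cyanomethyl group, so a methylene carbon stands between C5 and the cyano group. Those two substituents, with C8 and O9, give C5 four bonds to atoms other than hydrogen, and the drawing marks C5 as a stereocentre. What sits on C8? Two hydrogens, beside its ring neighbours C5 and C3. And on C3? An exocyclic carbonyl oxygen, beside its ring neighbours C8 and O9. O9 itself carries no substituent: it is the ring oxygen between C3 and C5. Walk round the ring of the reactant and you count four atoms. In order they are C5, C8, C3 and O9, and O9 closes back on C5.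

As drawn, from left to right, this step is a [2+2] cycloreversion of a beta-lactone to a ketene and a carbonyl compound.

Now, what changes in the drawing? Two bonds break: C8-C5 and O9-C3. Check the labels and you see that these two bonds share no atom, so the ring is cut into two pairs of atoms. The other two ring bonds stay, and each gains order: C8-C3 rises to a double bond, and C5-O9 rises to a double bond. Which molecule does each pair become? The pair C5 and O9 becomes the ketone `N#CC[C:5](=[O:9])c1ccccc1`. There C5 keeps its phenyl ring and its cyanomethyl group, O9 is its carbonyl oxygen, and the stereocentre is gone. The pair C3 and C8 becomes the ketene `[CH2:8]=[C:3]=O`. There C3 still holds its exocyclic oxygen, and C8 still holds its two hydrogens. So how far have C8-C5 and O9-C3 come at the saddle point, and where does this step stand among others of its kind?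

At B3LYP-D3(BJ)/def2-SVP in the gas phase: electronic energies, counted from the minimum at the reactant end of the path; a bond's progress is the share made of its change in Wiberg bond order between the path's two ends. This step's barrier is 50.2 kcal/mol and its reaction energy +20.8 kcal/mol. The saddle point in numbers: C8-C5 2.36 Å (bond order 0.31) and O9-C3 1.68 Å (bond order 0.53). The 143 steps of its class, computed alike, have a median of 62% for how far the two breaking bonds have come at the saddle point, and eight of ten lie between 55% and 68%; here it is 59% on the mean: this step lies inside that span. Halved at the median of their reaction energies, +25.4 kcal/mol, these steps show a median of 57% at the saddle points of the less uphill half and of 65% in the other half: in this class the bonds have come less far at the saddle points of the less uphill steps; this step is of the less uphill half. Three classes computed alike, in the order of their median reaction energies, each with that median and with the median of how far the bonds have come at its saddle points: 274 steps of the kind a retro-Diels-Alder loss of dinitrogen from a 3,6-dihydropyridazine to a diene: -31.5 kcal/mol, 38%; 415 steps of the kind a 1,3-dipolar cycloaddition of a nitrone to an alkene: -20.9 kcal/mol, 39%; this step's own class, 143 steps: +25.4 kcal/mol, 62%. Within 7 points of the median of this step's class: there lie eight of ten or more of its steps, and so much a next step of the class has to allow for; less far the less uphill that next step is.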